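`Clc1ccc(/[CH:3]=[S+:8]/[O-:7])cc1.c1cc([C:9]#[CH:2])co1>>Clc1ccc([C@@H:3]2[S:8][O:7][CH:2]=[C:9]2c2ccoc2)cc1`

`Clc1ccc(/[CH:3]=[S+:8]/[O-:7])cc1.FC(F)(F)[C:9]#[CH:2]>>FC(F)(F)[C:9]1=[CH:2][O:7][S:8][C@@H:3]1c1ccc(Cl)cc1`

One class holds both reactions shown: taken from left to right as drawn, either one is a 1,3-dipolar cycloaddition of a sulfine (a thiocarbonyl oxide) to an alkyne.

Common to both reactions is the sulfine on the left-hand side: C3 carries a hydrogen and a chlorophenyl group and is double-bonded to S8, and S8, with a formal positive charge, is bonded to O7, with a formal negative charge. Beside it stands a terminal alkyne, with C9 triple-bonded to C2 and a hydrogen on C2. In the 3-furyl member the alkyne carries a 3-furyl group on C9, joined through a ring carbon of the furan; in the trifluoromethyl member it carries a trifluoromethyl group on C9. The right-hand side of each reaction is one molecule, a five-membered ring of C3, S8, O7, C2 and C9. Two bonds form: C3-C9 and O7-C2. C3-S8 is double on the left-hand side and single on the right-hand side; C9-C2 is triple on the left-hand side and double on the right-hand side. The formal charges on S8 and O7 are gone from the right-hand side, and C3 is drawn there as a stereocentre. The 3-furyl group and the trifluoromethyl group are the one change from member to member. On each side that group sits on C9, itself an atom whose bonds change, and on the right-hand side C9 is a ring carbon next to C2 and C3.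

The four reaction energies are electronic energies, computed for the gas phase; lower means more negative or less positive, and a lower member is named only where the two differ by more than 1.0 kcal/mol; either member's reaction energy is a difference between the separate, relaxed molecules of the two sides: right-hand side less left-hand side; structures are not part of the comparison: reactants and products are those optimised at B3LYP-D3(BJ)/def2-SVP for both levels.

Taken at B3LYP-D3(BJ)/def2-SVP, the reaction energy is -62.4 kcal/mol in the 3-furyl member's case and -70.0 kcal/mol in the trifluoromethyl member's; the two differ by 7.6 kcal/mol, with the trifluoromethyl member the lower.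

The 3-furyl member has a reaction energy of -52.4 kcal/mol at ωB97M-V/def2-TZVP, the trifluoromethyl member one of -59.5 kcal/mol: a difference of 7.1 kcal/mol, and the trifluoromethyl member lies lower.

Run the trifluoromethyl member's reaction forwards and the 3-furyl member's backwards, on paper: the energy of that exchange is the trifluoromethyl member's reaction energy less the 3-furyl member's.

Between B3LYP-D3(BJ)/def2-SVP and ωB97M-V/def2-TZVP the shifts in reaction energy are +10.0 kcal/mol for the 3-furyl member, +10.5 kcal/mol for the trifluoromethyl member; the difference reads -7.6 kcal/mol at B3LYP-D3(BJ)/def2-SVP and -7.1 kcal/mol at ωB97M-V/def2-TZVP and so changes by 0.5 kcal/mol.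

From 461 reactions of this class 566 pairs were formed and counted: signs aside, the median is 11.6 kcal/mol for a reaction energy's shift and 0.6 kcal/mol for a difference's change, and 1.8 kcal/mol bounds the change in eight pairs out of ten; for the 435 pairs that can be ranked at B3LYP-D3(BJ)/def2-SVP, the ranking at ωB97M-V/def2-TZVP is the same in 374, reversed in none and too close to call in 61; this pair was itself counted.

If a further pair from the class is to be judged, take the difference at ωB97M-V/def2-TZVP to be its value at B3LYP-D3(BJ)/def2-SVP: within 1.8 kcal/mol of that value eight times out of ten; the lower member stays the lower in 374 of 435 pairs that can be ranked; for a single reaction energy the median shift is 11.6 kcal/mol, two times the difference's 0.6 kcal/mol or more; what is measured is the change of level, not the error of either level.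

For this pair the rule is off by 0.5 kcal/mol, a miss within the 1.8 kcal/mol that covers eight pairs in ten; at B3LYP-D3(BJ)/def2-SVP as at ωB97M-V/def2-TZVP, the lower reaction energy belongs to the trifluoromethyl member.

How often such an estimate holds was counted on some computed cases of the class; for further cases it may hold less often.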